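Student: How does the hydrogen in this isopropoxy cyclopentadiene get from one ring carbon to the next, and how high is the hill it has to cross?

Tutor: Let us begin at the reactant end, with all bonds as drawn in `CC(C)O[C@H:8]1[CH:1]=[CH:4][CH:3]=[CH:2]1`. The ring has five carbons. C8 carries the isopropoxy oxygen and the hydrogen H8, and it is the one saturated carbon of the ring. On one side of it stands C1, on the other C2. The two double bonds are drawn as C1-C4 and C3-C2, with the single bond C4-C3 between them.

Now look at the product, `CC(C)O[C:8]1=[CH:1][CH:4]=[CH:3][CH2:2]1`. The former H8 sits on C2, the direct neighbour of C8. So H8-C8 breaks and H8-C2 forms. The double bonds have to move round the ring as well. C8-C1 rises to a double bond. C4-C3 rises to a double bond. C1-C4 drops to a single bond, and so does C3-C2. The saturated carbon is now C2, and the oxygen stands on a double-bonded carbon.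

That leaves questions which the drawings alone do not settle. Where on the path does the transition state lie? How are the old and the new bond to H8 doing on the way up and at the top? How high is the barrier?

Two conventions come next. For the energies, energies are given in electronic energy at B3LYP-D3(BJ)/def2-SVP in the gas phase, unless something else is named, and a barrier is counted from the minimum at the reactant end of the path. For the bonds, the bond orders are of Wiberg's kind, in the IAO basis.

We follow the hydrogen. Part of the way up, the thing to watch is the distance of H8 to each of its two carbons: at 26% of the stretch of the path in which the bonds change the electronic energy at B3LYP-D3(BJ)/def2-SVP in the gas phase is 14.5 kcal/mol above the minimum at the reactant end of the path, with H8-C2 at 1.63 Å (bond order 0.13), H8-C8 at 1.17 Å (0.72).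

Next, look near the top of the path, again at the same two distances and bond orders. There, at 51% of that stretch the energy is 20.7 kcal/mol, with H8-C2 at 1.34 Å (bond order 0.44), H8-C8 at 1.32 Å (0.43).

As for the place of the saddle point itself, the transition state lies at 48% of the stretch of the path in which the bonds change. By the calculation's own classification, judged by how far the bond changes have come, the transition state is central.

You may also ask where each of the two bonds to H8 passes the midpoint of its change. For the old bond, H8-C8 reaches half of its change at 50% of the stretch of the path in which the bonds change. For the new one, H8-C2 reaches half of its change at 53% of that stretch. On the shape of the whole journey, the path runs in one stage.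

Now the height of the hill. For the hydrogen shift the calculation gives a barrier in electronic energy above the minimum at the reactant end of the path at B3LYP-D3(BJ)/def2-SVP in the gas phase that comes to 20.8 kcal/mol. With the energy recomputed on the same geometries, the result is a barrier in electronic energy above the minimum at the reactant end of the path at ωB97M-V/def2-TZVP//B3LYP-D3(BJ)/def2-SVP in the gas phase that comes to 21.9 kcal/mol.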